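Look at the reacting atoms in `O=c1o[cH:3][cH:6][cH:5][c:2]1F.CS[C:9]#[CH:1]>>CS[C:9]1=[CH:1][C@H:3]2OC(=O)[C@:2]1(F)[CH:5]=[CH:6]2`. The step drawn here, read from left to right, is a Diels-Alder reaction of a 2-pyrone with an alkyne. What sits on them? In the pyrone, C2 carries the fluorine and is bonded to the ring's carbonyl carbon, while C3 carries a hydrogen and is bonded to the ring oxygen. In the alkyne, C9 carries the methylthio group through its sulfur, and C1 is the terminal carbon with its hydrogen. Which bonds form? There are two: C2-C9 joins the fluorine-bearing carbon to the sulfur-bearing carbon, and C3-C1 joins the oxygen-bearing carbon to the terminal carbon. What happens between those atoms? C5-C6 rises to a double bond, C2-C5 drops to a single bond, and C6-C3 drops to a single bond. In the alkyne, C9-C1 drops from a triple to a double bond. What do you get? The product has a six-membered carbon ring, C2, C9, C1, C3, C6 and C5, and the carbonyl carbon and ring oxygen form a two-atom bridge between C2 and C3. Both C2 and C3 are stereocentres in the product as drawn. A barrier is counted from the separated molecules; one level serves throughout, B3LYP-D3(BJ)/def2-SVP, and the energies are electronic; the geometries are those optimised in the gas phase, and a solvent model enters by single-point energies on them. This step's barrier stands at 14.4 kcal/mol in the gas phase and at 16.5 kcal/mol in a conductor-like polarizable continuum model of acetonitrile, a shift of +2.1 kcal/mol with the change of medium. Taking the 389 counted steps of the class together, the same change of medium shifts the barrier by +1.3 kcal/mol in the median, and by +0.4 kcal/mol to +2.2 kcal/mol in eight of ten; this step, itself counted, lies within that span. Turning to a further step of this class, its barrier in the gas phase plus 1.3 kcal/mol stands for the one in the conductor-like model of acetonitrile, the margin being 0.9 kcal/mol (so far does the span reach from its median); what the margin covers is the shift's spread among the counted steps, not a model's error; at 0.9 kcal/mol the margin is over half of the median's 1.3 kcal/mol: the rule says which way the barrier shifts rather than how far. Worked through for this step, 14.4 kcal/mol plus 1.3 kcal/mol equals 15.7 kcal/mol; the calculation in the conductor-like model of acetonitrile gives 16.5 kcal/mol; the two lie 0.8 kcal/mol apart, inside the margin; the barrier in the gas phase, left as it is, lies 2.1 kcal/mol from the value computed in the conductor-like model of acetonitrile.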